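Start with the drawing, `C=C[N:3]=[N+:7]=[N-:8].c1cncc(C[C:4]#[CH:5])c1>>C=C[n:3]1[n:7][n:8][c:4](Cc2cccnc2)[cH:5]1`, and see what sits where. The vinyl group is on N3, the azide chain runs N3, N7, N8, and N8 is its free end. The alkyne is a terminal one: C5 carries the hydrogen, and C4 carries a methylene that leads to a pyridine ring. Two new bonds must form, N3-C5 and N8-C4, which closes a ring through N3, N7, N8, C4 and C5. The vinyl group stays on N3 in the product, and the pyridylmethyl group stays on C4.

The step drawn here, read from left to right, is a 1,3-dipolar cycloaddition of an azide to an alkyne.

The forecaster reasoned that the vinyl group on N3 should lower the barrier somewhat against a plain alkyl azide. The forecaster judged the pyridylmethyl group on C4 to be electronically mild and remote, a spectator. It reasoned that this orientation should cost slightly more than the other, since C5 should pair better with N8. The forecaster concluded that the barrier should be that of an unactivated pair of partners. For the whole step, the forecaster reasoned that two pi bonds would be traded for two single bonds. It expected the new ring and the release of the azide's instability to make the step give off energy.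

How high is the climb? Unless something else is named, an energy here is an electronic energy at ωB97M-V/def2-TZVP on geometries from B3LYP-D3(BJ)/def2-SVP in the gas phase and a barrier is counted from the separated molecules. The partners face a 20.7 kcal/mol barrier above the separated molecules, in electronic energy at ωB97M-V/def2-TZVP//B3LYP-D3(BJ)/def2-SVP in the gas phase. The blind forecast of 26.0 kcal/mol for the barrier in electronic energy above the separated molecules at ωB97M-V/def2-TZVP//B3LYP-D3(BJ)/def2-SVP in the gas phase lies 5.3 kcal/mol over the calculated value.

That figure is only the bare start, and a chemist planning a reaction will want to see what the other kinds of energy say. The first correction leaves a 21.3 kcal/mol barrier above the separated molecules, in electronic energy with zero-point energy at ωB97M-V/def2-TZVP//B3LYP-D3(BJ)/def2-SVP in the gas phase. The enthalpy of activation is the heat the system must take up on going from the starting point to the saddle point, with vibrational and thermal energy included. The calculation has a 21.1 kcal/mol barrier above the separated molecules, in enthalpy at ωB97M-V/def2-TZVP//B3LYP-D3(BJ)/def2-SVP in the gas phase. Then comes a 32.1 kcal/mol barrier above the separated molecules, in free energy (harmonic, 1 atm) at ωB97M-V/def2-TZVP//B3LYP-D3(BJ)/def2-SVP in the gas phase. A change of standard state brings a 30.2 kcal/mol barrier above the separated molecules, in free energy (harmonic, 1 M) at ωB97M-V/def2-TZVP//B3LYP-D3(BJ)/def2-SVP in the gas phase. The soft vibrations get their own treatment in a 33.8 kcal/mol barrier above the separated molecules, in free energy (low modes after Grimme, 1 atm) at ωB97M-V/def2-TZVP//B3LYP-D3(BJ)/def2-SVP in the gas phase. Last in this series stands a 32.0 kcal/mol barrier above the separated molecules, in free energy (low modes after Grimme, 1 M) at ωB97M-V/def2-TZVP//B3LYP-D3(BJ)/def2-SVP in the gas phase.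

All of these count from the two molecules apart. The other starting point is the pair already sitting together at the reactant end of the path. From there the climb comes out as a 25.0 kcal/mol barrier above the complex of the two partners, in electronic energy at ωB97M-V/def2-TZVP//B3LYP-D3(BJ)/def2-SVP in the gas phase. The same start yields a 25.6 kcal/mol barrier above the complex of the two partners, in free energy (low modes after Grimme, 1 M) at ωB97M-V/def2-TZVP//B3LYP-D3(BJ)/def2-SVP in the gas phase. Counted from the complex of the two partners the barrier in electronic energy at B3LYP-D3(BJ)/def2-SVP in the gas phase is 5.8 kcal/mol higher than counted from the separated molecules. One caution: in a basis of this size each partner borrows the other's basis functions once the two are close, which lowers the complex and the transition state by a few kcal/mol against the separated molecules (basis-set superposition).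

Now for where the step leads. The two sides differ by a reaction energy that comes to -73.3 kcal/mol between the separate, relaxed molecules of the two sides, in electronic energy at ωB97M-V/def2-TZVP//B3LYP-D3(BJ)/def2-SVP in the gas phase. The blind forecast of -58.0 kcal/mol for the reaction energy in electronic energy between the separate, relaxed molecules of the two sides at ωB97M-V/def2-TZVP//B3LYP-D3(BJ)/def2-SVP in the gas phase lies 15.3 kcal/mol over the calculated value. The path itself has a reaction energy that comes to -68.4 kcal/mol between the minima at the two ends of the path, in electronic energy at ωB97M-V/def2-TZVP//B3LYP-D3(BJ)/def2-SVP in the gas phase. The geometry method gives a reaction energy that comes to -66.5 kcal/mol between the minima at the two ends of the path, in electronic energy at B3LYP-D3(BJ)/def2-SVP in the gas phase.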